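I begin with what is drawn: `C[SiH:9](C)[C:3](c1ccccc1)=[O:4]>>C[SiH:9](C)[O:4][C:3]c1ccccc1`. C3 carries three things: O4 as a carbonyl oxygen, Si9, and a phenyl ring. Si9 carries two methyl groups and one hydrogen. Si9-C3 breaks. Si9-O4 forms. C3-O4 drops to a single bond. In the product, C3 keeps O4 and the ring, and nothing else. That is the phenyl member.

The other member has the reactant `C[SiH:9](C)[C:3](=[O:4])c1ccncc1`. I compare the two drawings. Silicon, carbonyl and methyl groups are the same. The one change is the group on C3, and C3 is an atom that loses a bond. The new ring is 4-pyridyl. Its nitrogen stands across the ring from the point of attachment. I commit to that as the whole difference.

How high is the step in each member? The forecaster reasoned that C3 would gather electron density on the way to the transition state. It reasoned that a ring able to accept this density should lower the barrier. The forecaster expected the ring nitrogen to draw that charge away, and phenyl would do this less effectively. The forecaster thought the 4-pyridyl ring would also make O4 a slightly weaker nucleophile toward silicon. It judged that the gain at C3 should outweigh this. The forecaster expected the 4-pyridyl member to have the lower barrier, and it guessed a size for the gap.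

Unless something else is named, an energy here is an electronic energy at ωB97M-V/def2-TZVP on geometries from B3LYP-D3(BJ)/def2-SVP in the gas phase, and a barrier is counted from the reactant at its lowest located minimum. The blind forecast that the 4-pyridyl member would have the lower barrier does not hold: the barrier in electronic energy above the reactant at its lowest located minimum at ωB97M-V/def2-TZVP//B3LYP-D3(BJ)/def2-SVP in the gas phase for the 4-pyridyl member, 30.4 kcal/mol, is higher than that for the phenyl member, 29.0 kcal/mol. On the size of the gap, the blind forecast of 1.5 kcal/mol for the gap by which the 4-pyridyl member would lie below the other, both barriers taken in electronic energy above the reactant at its lowest located minimum at ωB97M-V/def2-TZVP//B3LYP-D3(BJ)/def2-SVP in the gas phase, came out 2.9 kcal/mol too large. I write the effect of the change down as one difference: the barrier in electronic energy above the reactant at its lowest located minimum at ωB97M-V/def2-TZVP//B3LYP-D3(BJ)/def2-SVP in the gas phase of the phenyl member lies 1.4 kcal/mol below that of the 4-pyridyl member.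

Now I look at each member's transition state. The group stands on C3. The next bond to ask about is Si9-C3. Then comes Si9-O4. By bond order is meant the Wiberg bond order in the IAO basis, at B3LYP-D3(BJ)/def2-SVP. For each bond I want its distance and its progress. The two members are about the same in the Si9-O4 distance, the Si9-C3 distance, the share of its change in bond order that Si9-O4 has made and the share of its change in bond order that Si9-C3 has made, all at the transition state. Inside the phenyl member I compare its two bonds: at the transition state of the phenyl member, Si9-C3 is less advanced than Si9-O4. I place the saddle point on the path next: the transition state is central in both members.

Where does the step end? The reaction energy in electronic energy between the reactant and the product, each at its lowest located minimum at ωB97M-V/def2-TZVP//B3LYP-D3(BJ)/def2-SVP in the gas phase for the 4-pyridyl member, 24.7 kcal/mol, and that for the phenyl member, 24.1 kcal/mol, are about the same. One thing remains for me to check, the two barriers on the geometry's own footing. The barrier in electronic energy above the reactant at its lowest located minimum at B3LYP-D3(BJ)/def2-SVP in the gas phase for the phenyl member, 36.0 kcal/mol, is lower than that for the 4-pyridyl member, 37.3 kcal/mol.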